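Let me start from the drawing. The difluoromethyl member is `CC[C:3]1=[CH:5][CH:9]=[CH:7]C1.FC(F)C[CH:4]=[O:2]>>CC[C@@:3]12C[C@@H:7]([CH:9]=[CH:5]1)[C@@H:4](CC(F)F)[O:2]2`. The ring partner is `CC[C:3]1=[CH:5][CH:9]=[CH:7]C1`, with an ethyl group on C3. C3 is a reacting atom, and it bears that ethyl group in both members. C7, the other end of the diene, carries only a hydrogen. An unlabelled methylene joins C3 and C7 in the ring. The other partner is an aldehyde, and its reacting atoms are C4 and O2. Two bonds form: C7-C4 and C3-O2. C4-O2 drops to a single bond. C9-C5 rises to a double bond, while C7-C9 and C5-C3 drop to single bonds. The reacting atoms form a ring of six atoms at the transition state, endo in both members.

Now the one change. The difluoromethyl member has the aldehyde `[O:2]=[CH:4]CC(F)F`. The fluoro member has `[O:2]=[CH:4]CF`. C4 carries a methylene in both. That methylene bears the difluoromethyl group in one member and a fluorine in the other. The varied group sits on the carbon next to C4. It stands on no reacting atom.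

The forecaster reasoned that the barrier should fall as the aldehyde grows more electron-poor. It mistakenly thought the pull of two fluorines would exceed that of one across an intervening saturated carbon; in fact the difluoromethyl fluorines stand further from C4, and their pull there is the weaker. The forecaster argued that this pull would lower the empty orbital on the carbonyl. On that premise, it expected the supposed added pull of the second fluorine to set the gap between the two barriers. The forecaster expected the difluoromethyl member to have the lower barrier.

Now the energies: the setting, unless another is named: electronic energy, ωB97M-V/def2-TZVP//B3LYP-D3(BJ)/def2-SVP, the gas phase, with a barrier measured from the separated molecules. The blind forecast that the difluoromethyl member would have the lower barrier does not hold: the barrier in electronic energy above the separated molecules at ωB97M-V/def2-TZVP//B3LYP-D3(BJ)/def2-SVP in the gas phase for the difluoromethyl member, 14.8 kcal/mol, is higher than that for the fluoro member, 13.4 kcal/mol. For the size of the gap, the blind forecast of 1.2 kcal/mol for the gap by which the difluoromethyl member would lie below the other, both barriers taken in electronic energy above the separated molecules at ωB97M-V/def2-TZVP//B3LYP-D3(BJ)/def2-SVP in the gas phase, came out 2.6 kcal/mol too large. I keep one figure for the pair: the barrier in electronic energy above the separated molecules at ωB97M-V/def2-TZVP//B3LYP-D3(BJ)/def2-SVP in the gas phase of the difluoromethyl member lies 1.4 kcal/mol above that of the fluoro member.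

Next, the transition states. Bond orders are Wiberg bond orders in the IAO basis, at B3LYP-D3(BJ)/def2-SVP. The varied group stands one carbon from C4. I ask about C7-C4, then about C3-O2. At the transition state of the difluoromethyl member, C3-O2 is less advanced than C7-C4. At the transition state of the fluoro member, C3-O2 is less advanced than C7-C4. Now the progress of each bond across the pair. The two members are about the same in the mean share of their change in bond order that the two forming bonds have made, the share of its change in bond order that C7-C4 has made, the share of its change in bond order that C3-O2 has made and the synchronicity, all at the transition state. Where on the path do the two saddle points sit? The transition state is central in both members. And where does the step end? The reaction energy in electronic energy between the separate, relaxed molecules of the two sides at ωB97M-V/def2-TZVP//B3LYP-D3(BJ)/def2-SVP in the gas phase for the fluoro member, -17.1 kcal/mol, and that for the difluoromethyl member, -17.0 kcal/mol, are about the same. Last, I go back to the level that made the geometries. The barrier in electronic energy above the separated molecules at B3LYP-D3(BJ)/def2-SVP in the gas phase for the difluoromethyl member, 11.6 kcal/mol, is higher than that for the fluoro member, 9.3 kcal/mol.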